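The structures of `FC(F)(F)/[C:7]([CH+][CH:3]=[CH2:4])=[CH:9]\C(F)(F)F>>FC(F)(F)[C:7]1=C[CH+:3][CH2:4][C@H:9]1C(F)(F)F` place one trifluoromethyl group on C9 and a second on its neighbour C7, whereas C4, the other reacting atom, is a methylene end that carries no such group. The chain runs from C4 through C3 and an unlabelled methine carbon to C7 and on to C9, and the formal positive charge of the reactant stands on that unlabelled carbon. One new bond forms, C4-C9. C4-C3 drops to a single bond, C7-C9 drops to a single bond, and the bond between C7 and the unlabelled methine carbon rises to a double bond. In the product the formal charge stands on C3. The product `FC(F)(F)C1=C[CH+]C[C@H]1C(F)(F)F` contains a five-membered ring.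

The step drawn here, read from left to right, is a 4 pi electrocyclic ring closure of a pentadienyl cation.

How high is the saddle point between the two ends? Does that height stay one number when the kind of energy changes, and how far does it travel with the level of theory and with the medium?

The level is ωB97M-V/def2-TZVP//B3LYP-D3(BJ)/def2-SVP in the gas phase and the energies are given in electronic energy, unless something else is named; a barrier is counted from the reactant at its lowest located minimum. The calculation starts from a barrier of 9.1 kcal/mol in electronic energy above the reactant at its lowest located minimum at ωB97M-V/def2-TZVP//B3LYP-D3(BJ)/def2-SVP in the gas phase. Zero-point energy is the first term to enter, and with it the closure shows a barrier of 8.7 kcal/mol in electronic energy with zero-point energy above the reactant at its lowest located minimum at ωB97M-V/def2-TZVP//B3LYP-D3(BJ)/def2-SVP in the gas phase. Thermal terms take the quantity on to a barrier of 8.0 kcal/mol in enthalpy above the reactant at its lowest located minimum at ωB97M-V/def2-TZVP//B3LYP-D3(BJ)/def2-SVP in the gas phase. On the geometries' own level the same passage reads as a shift: going from electronic energy to enthalpy at B3LYP-D3(BJ)/def2-SVP in the gas phase lowers the barrier, counted from the reactant at its lowest located minimum, by 1.1 kcal/mol. Free energy comes next, with a barrier of 9.9 kcal/mol in free energy (harmonic, 1 atm) above the reactant at its lowest located minimum at ωB97M-V/def2-TZVP//B3LYP-D3(BJ)/def2-SVP in the gas phase for the saddle point. A different treatment of the low modes leads to a barrier of 9.6 kcal/mol in free energy (low modes after Grimme, 1 atm) above the reactant at its lowest located minimum at ωB97M-V/def2-TZVP//B3LYP-D3(BJ)/def2-SVP in the gas phase. The standard state names the reference concentration of a dissolved species at which its free energy is quoted. With that reference in place, the harmonic treatment gives a barrier of 9.9 kcal/mol in free energy (harmonic, 1 M) above the reactant at its lowest located minimum at ωB97M-V/def2-TZVP//B3LYP-D3(BJ)/def2-SVP in the gas phase, and the other treatment gives a barrier of 9.6 kcal/mol in free energy (low modes after Grimme, 1 M) above the reactant at its lowest located minimum at ωB97M-V/def2-TZVP//B3LYP-D3(BJ)/def2-SVP in the gas phase.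

The saddle point and its minima can also be scored at other levels on unchanged geometries. The barrier in electronic energy above the reactant at its lowest located minimum in the gas phase, always with the saddle point and the minima on both sides as optimised at B3LYP-D3(BJ)/def2-SVP, comes to 9.9 kcal/mol at B3LYP-D3(BJ)/def2-SVP, 11.8 kcal/mol at B3LYP/6-31G(d), 8.3 kcal/mol at PBE0-D3(BJ)/def2-SVP, 10.0 kcal/mol at ωB97X-D/6-311+G(d,p) and 9.1 kcal/mol at ωB97M-V/def2-TZVP. Each of these can be set against the level that produced the geometries. Going from B3LYP-D3(BJ)/def2-SVP to B3LYP/6-31G(d)//B3LYP-D3(BJ)/def2-SVP, in electronic energy in the gas phase, raises the barrier, counted from the reactant at its lowest located minimum, by 1.9 kcal/mol. In the same comparison, going from B3LYP-D3(BJ)/def2-SVP to PBE0-D3(BJ)/def2-SVP//B3LYP-D3(BJ)/def2-SVP, in electronic energy in the gas phase, lowers the barrier, counted from the reactant at its lowest located minimum, by 1.6 kcal/mol. Likewise, going from B3LYP-D3(BJ)/def2-SVP to ωB97X-D/6-311+G(d,p)//B3LYP-D3(BJ)/def2-SVP, in electronic energy in the gas phase, moves the barrier, counted from the reactant at its lowest located minimum, by 0.1 kcal/mol, which counts as about the same.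

Continuum models of a solvent come last. Going from the gas phase to a conductor-like polarizable continuum model of acetonitrile at B3LYP-D3(BJ)/def2-SVP, in electronic energy, moves the barrier, counted from the reactant at its lowest located minimum, by 0.9 kcal/mol, which counts as about the same. For the same solvent, going from the gas phase to the SMD (solvation model based on density) continuum model of acetonitrile at B3LYP-D3(BJ)/def2-SVP, in electronic energy, lowers the barrier, counted from the reactant at its lowest located minimum, by 1.3 kcal/mol. The second solvent enters in the same way: going from the gas phase to a conductor-like polarizable continuum model of toluene at B3LYP-D3(BJ)/def2-SVP, in electronic energy, moves the barrier, counted from the reactant at its lowest located minimum, by 0.6 kcal/mol, which counts as about the same. With its other model, going from the gas phase to the SMD (solvation model based on density) continuum model of toluene at B3LYP-D3(BJ)/def2-SVP, in electronic energy, moves the barrier, counted from the reactant at its lowest located minimum, by 0.8 kcal/mol, which counts as about the same.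

The closure has a reaction energy in electronic energy between the minima at the two ends of the path at B3LYP-D3(BJ)/def2-SVP in the gas phase that comes to -28.8 kcal/mol. The step also has a reaction energy in electronic energy between the minima at the two ends of the path at ωB97M-V/def2-TZVP//B3LYP-D3(BJ)/def2-SVP in the gas phase that comes to -32.0 kcal/mol.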